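`Fc1c(F)c(F)c([C:8]2=[CH:3][CH:5]=[CH:6][C@@H:9]2[SiH3:2])c(F)c1F`

Notes on the silyl shift, for later use. Groups before anything else: the reactant is a five-membered carbon ring with a pentafluorophenyl group on C8 and a silyl group on the neighbouring C9, and C9 also holds one hydrogen. Here is the reaction as drawn, reactant to product: `Fc1c(F)c(F)c([C:8]2=[CH:3][CH:5]=[CH:6][C@@H:9]2[SiH3:2])c(F)c1F>>Fc1c(F)c(F)c([C@@:8]2([SiH3:2])[CH:3]=[CH:5][CH:6]=[CH:9]2)c(F)c1F`.

Go round the reactant ring. C8 is double-bonded to C3, C3 is singly bonded to C5, C5 is double-bonded to C6, C6 is singly bonded to C9, and a single bond joins C9 back to C8. C9 is the one saturated ring carbon, with four different groups on it: silyl, hydrogen, C8 and C6. C8 is a doubly bonded ring carbon with the aryl group and no hydrogen.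

Now the product ring. C8 holds both the silyl group and the pentafluorophenyl group and is the saturated carbon, and the double bonds join C3 to C5 and C6 to C9. Going round the ring from C8 in either direction gives the same sequence of atoms, so C8 bears two equal ring arms.

What has to happen between the two drawings? The silicon leaves C9 and lands on the neighbouring ring carbon, the one that bears the aryl group. One bond to silicon forms, one bond to silicon breaks, and each of the two ring double bonds shifts by one position. No hydrogen changes place: C3, C5, C6 and C9 each have one hydrogen on both sides of the arrow, and C8 has none on either. The ring stays five-membered, and the bond between the two carbons that trade the silyl group is single on both sides. The pentafluorophenyl ring stays on C8 with its five fluorines, and neither side carries a formal charge.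

What does this shift cost?

Each number in a solvent rests on single points at the gas-phase geometries, in electronic energy at B3LYP-D3(BJ)/def2-SVP, and is set against the gas phase; the barrier is counted from the minimum at the reactant end of the path; up to 0.5 kcal/mol counts as about the same. For this silyl shift the calculation gives a barrier of 17.7 kcal/mol in the gas phase. In acetonitrile the conductor-like model raises the barrier by 0.1 kcal/mol and SMD raises it by 0.1 kcal/mol: both count as about the same as in the gas phase. In toluene the conductor-like model leaves the barrier unchanged to the tenth of a kcal/mol and SMD raises it by 0.2 kcal/mol: both count as about the same as in the gas phase. In the conductor-like model the barrier comes out about the same in acetonitrile and in toluene: 0.1 kcal/mol apart. The charges are IAO charges. The labelled atoms are Si2, the silicon of the silyl group, and the ring carbons C8, C3, C5, C6 and C9: Si2-C8 forms, Si2-C9 breaks, C9-C6 and C3-C5 each rise to a double bond, and C8-C3 and C5-C6 each drop to a single bond. At the transition state the labelled atoms bear about as much charge, signs aside, as at the reactant end of the path. Of every 100 steps computed alike whose labelled atoms bear about as much charge, signs aside, at the transition state, acetonitrile in the conductor-like model lowers the barrier in 46, leaves it about the same in 36 and raises it in 18: this step is one of the 36 with about the same barrier; in SMD acetonitrile leaves this step's barrier about the same.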